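The forecaster could see the drawn structures, the list of bonds that change, and the level and medium of the calculation; it saw no energy, no length and no bond order. The step is `[H]/N=[C:8](N)/[C:2](C)=[C:7](/N)[N:1](C)N>>[H]/N=[C:8](\N)[N:1](C)N.C[C:2]#[C:7]N`. In the reactant `[H]/N=[C:8](N)/[C:2](C)=[C:7](/N)[N:1](C)N`, C8 is bonded to C2, C2 is doubly bonded to C7, and C7 is bonded to N1, which also bears a methyl group and an amino group. On the product side stand two molecules, `[H]/N=[C:8](\N)[N:1](C)N` and `C[C:2]#[C:7]N`. Between the two pictures N1-C8 forms, C8-C2 breaks and N1-C7 breaks. The drawn double bond of C2 and C7 is a triple bond in the second product. The four reacting atoms N1, C8, C2 and C7 make up a ring of four atoms at the transition state.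

The forecaster reasoned that a cyclic shift across so small a ring should have awkward orbital overlap and should gain no pericyclic stabilisation. It reasoned that the substituents would help only to a limited degree. The forecaster pictured N1 attacking C8 while the carbon-carbon bond would heterolyse. The forecaster thought that C8 could bear partial positive charge between its nitrogens, and that the groups on C7 and C2 would stabilise the emerging alkyne-like fragment. The forecaster argued that turning a conjugated enamine into an ynamine and a guanidine-like product would cost energy. From this the forecaster concluded that the barrier should be high and that the transition state should be late. For the lengths, the forecaster expected C8-C2 to be the bond stretched further of the two breaking bonds, since it thought that this bond would break most completely once N1 had approached C8. The forecaster expected N1-C7 to be stretched less, since it thought that the nitrogen lone pair would still stabilise C7.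

The geometry of the saddle point comes next. The calculation gives lengths of 1.57 Å for N1-C8 and 1.67 Å for C8-C2 and 2.14 Å for N1-C7 at the transition state. For what these lengths mean in terms of bonding, by bond order is meant the Wiberg bond order in the IAO basis, by charge the IAO charge, at B3LYP-D3(BJ)/def2-SVP on the data set's geometries. The calculation gives an N1-C8 bond order of 0.80 at the transition state, and for the two breaking bonds the bond order of C8-C2 at the transition state, 0.68, is larger than that of N1-C7, 0.27. The bond between the two carbons that remain joined shows a C7-C2 bond order of 1.96 at the transition state. On how far each changing bond has come: N1-C8 stands at 73% of its change in bond order, C8-C2 stands at 32% of its change in bond order, and N1-C7 stands at 74% of its change in bond order. Of the two bonds at C8, at the transition state, N1-C8 is further along than C8-C2; of the two breaking bonds, N1-C7 is further along than C8-C2 at the transition state. Over all three, on average the three forming and breaking bonds stand at 60% of their change in bond order at the transition state. The charges at the ring atoms are C8 with a charge of 0.34 e, N1 with a charge of -0.13 e and C7 with a charge of 0.12 e.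

The remaining question is how high the saddle point stands. For the energies, the level is B3LYP-D3/TZVP in the gas phase and the energies are given in electronic energy, unless something else is named; a barrier is counted from the reactant as the data set optimised it on its own. The RGD1 data set gives the energies, at B3LYP-D3/TZVP; ours, on the set's geometries, are the bond orders and charges, at B3LYP-D3(BJ)/def2-SVP; the set assigned the saddle point to this reaction with a trained classifier, and it reports no path followed from it at a DFT level. The calculation gives a barrier in electronic energy at B3LYP-D3/TZVP in the gas phase (above the reactant as the data set optimised it on its own) that comes to 87.7 kcal/mol. For the two sides it gives a 37.3 kcal/mol reaction energy in electronic energy at B3LYP-D3/TZVP in the gas phase (between the molecules of the two sides, each as the data set optimised it on its own). The way back has a reverse barrier of 50.4 kcal/mol in electronic energy at B3LYP-D3/TZVP in the gas phase (above the separate products, each as the data set optimised it on its own).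

The verdicts are taken item by item. On the barrier: the blind forecast of 58.0 kcal/mol for the barrier in electronic energy at B3LYP-D3/TZVP in the gas phase (above the reactant as the data set optimised it on its own) came out 29.7 kcal/mol too low. On the position of the saddle point: the blind forecast that the transition state would be late does not hold: the saddle point is central. On the carbon-carbon bond that breaks: the blind forecast of 2.15 Å for C8-C2 at the transition state came out 0.48 Å too long. On the carbon-nitrogen bond that breaks: the forecast of 1.95 Å for N1-C7 came out 0.19 Å too short.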